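`N[C-:4]1[N:14](N)[CH2:9][N:11]=[NH+:5]1` is the starting structure of the first reaction, and `C=[NH+:3]/C(C)=[C-:7]\[CH:8]=[CH2:10]` is the starting structure of the second reaction. The molecule of the first reaction is a five-membered ring of two carbons and three nitrogens, with two further nitrogens attached outside it. Going round the ring, the atoms are C4, N14, C9, N11 and N5, and N5 is bonded back to C4. C4 carries an amino group and a formal negative charge. N14 carries the other amino group. C9 is a methylene group. N11 and N5 are joined by a double bond, and N5 bears a hydrogen and the formal positive charge. The two formal charges stand on neighbouring ring atoms, and the molecule is neutral overall.

The molecule of the second reaction is an open chain with one nitrogen and six carbons. N3 is doubly bonded to a terminal methylene group, bears the hydrogen H3 and holds the formal positive charge. Its third bond goes to a carbon that carries a methyl group and is doubly bonded to C7. C7 has the formal negative charge and bears no hydrogen, and it is singly bonded to C8. C8 and C10 make up a vinyl group, in which C10 is the terminal methylene carbon. This molecule too is neutral overall.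

What becomes of each structure? The whole first reaction is `N[C-:4]1[N:14](N)[CH2:9][N:11]=[NH+:5]1>>N/[C:4](=[N:14]\N)[NH:5][N:11]=[CH2:9]`. One bond breaks and none forms. The bond that breaks is C9-N14, the link between the methylene carbon and the amino-bearing ring nitrogen. The ring is opened at this place. C4-N14 rises to a double bond, and C9-N11 rises to a double bond. The double bond between the two adjacent ring nitrogens is drawn single in the product, and N5 keeps its hydrogen. The product `N/[C:4](=[N:14]\N)[NH:5][N:11]=[CH2:9]` is a chain. At one end C9 stands as a methylene group doubly bonded to N11; then come N5 with its hydrogen and C4 with its amino group; C4 is doubly bonded to N14, which still carries its own amino group. Formal charges are absent from this drawing.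

The whole second reaction is `C=[NH+:3]/C(C)=[C-:7]\[CH:8]=[CH2:10]>>C=[N:3]C(C)=[C:7]=[CH:8][CH3:10]`. One bond forms and one breaks. N3-H3 breaks and C10-H3 forms: the hydrogen leaves the nitrogen and arrives at the terminal carbon of the vinyl group. C8-C7 rises to a double bond, and C10-C8 drops to a single bond. In the product `C=[N:3]C(C)=[C:7]=[CH:8][CH3:10]` C10 has become a methyl group, C7 is the shared atom of two cumulated double bonds, and N3 is an uncharged nitrogen that retains its double bond to the terminal methylene group.

Read side by side, the drawings have several things in common. Each starting structure pairs a negatively charged carbon with a positively charged nitrogen that bears a hydrogen, each product is drawn free of formal charges, and in each the double bonds are redistributed along the skeleton. They also differ in several ways. One starting structure is a ring and the other a chain. In the ring opening a bond between two skeleton atoms is cut, whereas in the chain the skeleton of carbon and nitrogen stays connected in the same sequence throughout. The hydrogen on the charged nitrogen stays in place in the ring opening and changes its atom in the chain. The elements differ as well: five nitrogens and two carbons on one side, one nitrogen and six carbons on the other. Among the features by which such reactions are sorted, in the second reaction a hydrogen is among the atoms whose bonds form or break, in the first reaction none is; both start from one molecule and end as one.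

How high is each barrier, and what does each further term contribute? All barriers here stand at ωB97M-V/def2-TZVP on geometries from B3LYP-D3(BJ)/def2-SVP in the gas phase; each barrier is counted from the minimum at the reactant end of the path. Temperature 298.15 K; zero-point and thermal terms from the frequencies at B3LYP-D3(BJ)/def2-SVP. The first reaction's barrier in kcal/mol: electronic energy 7.5; with zero-point energy 6.8; enthalpy 6.8; free energy (harmonic, 1 atm) 6.6; free energy (low modes after Grimme, 1 M) 6.7. For the second reaction, in kcal/mol: 12.5 in electronic energy, 9.4 with zero-point energy, 9.0 as an enthalpy, 10.0 as a free energy (harmonic, 1 atm), 9.9 as a free energy (low modes after Grimme, 1 M).

What does the zero-point energy do to each? In the calculation, adding zero-point energy moves the second reaction's barrier by -3.1 kcal/mol and the first reaction's by -0.7 kcal/mol: the second reaction's step is the lower by 2.4 kcal/mol. What happens from enthalpy to free energy? From enthalpy to free energy (harmonic, 1 atm) the second reaction's barrier shifts by +1.0 kcal/mol and the first reaction's by -0.2 kcal/mol; 1.2 kcal/mol lies between the two steps, and the higher one is the second reaction's. How do the two zero-point steps stand among other computed reactions of their kinds? Among the 4,051 computed reactions from one molecule with no hydrogen among the atoms whose bonds form or break the zero-point step has a median of -1.8 kcal/mol and its first and last tenth at -3.3 kcal/mol and -0.8 kcal/mol: the first reaction's, -0.7 kcal/mol, lies above the last. Among the 2,900 computed reactions from one molecule with a hydrogen among the atoms whose bonds form or break the zero-point step has a median of -3.7 kcal/mol and its first and last tenth at -5.5 kcal/mol and -2.6 kcal/mol: the second reaction's, -3.1 kcal/mol, lies between these two tenths. The fifth kind of energy also changes the standard state. From 1 atm to 1 M neither free-energy barrier moves: in each reaction one species becomes one saddle point. Where do the two barriers stand relative to each other at the start and at the end of the sequence? The second reaction's barrier is the higher in both: by 5.0 kcal/mol in electronic energy and by 3.2 kcal/mol in free energy (low modes after Grimme, 1 M), a gap narrower by 1.8 kcal/mol. How common is this ordering of the zero-point steps? As in 81 of 100 pairs of this kind, the reaction with a hydrogen among the atoms whose bonds form or break has the lower zero-point step.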